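The diene is `CO[C:2]1=[CH:3][CH:5]=[CH:8]C1`, a ring of five carbons. C2-C3 and C5-C8 are its two double bonds. A methoxy group sits on C2, C8 bears only hydrogen, and one methylene joins C2 to C8 and closes the ring. The partner is `c1coc(C[CH:7]=[O:1])n1`, an aldehyde. C7-O1 is its carbonyl bond, and C7 carries one hydrogen and a methylene that leads on to an oxazole ring.

Which end of the carbonyl bond goes to which end of the diene? There are two answers. On the meta paths C8-C7 and C2-O1 form, as drawn for the exo case in `CO[C:2]1=[CH:3][CH:5]=[CH:8]C1.c1coc(C[CH:7]=[O:1])n1>>CO[C@:2]12C[C@H:8]([CH:5]=[CH:3]1)[C@@H:7](Cc1ncco1)[O:1]2`. On the ortho paths C2-C7 and C8-O1 form, as drawn for the exo case in `CO[C:2]1=[CH:3][CH:5]=[CH:8]C1.c1coc(C[CH:7]=[O:1])n1>>CO[C@:2]12C[C@H:8]([CH:5]=[CH:3]1)[O:1][C@H:7]2Cc1ncco1`. Each of the two comes in an exo and an endo form. The four paths are exo meta, exo ortho, endo meta and endo ortho. On each of them two bonds form, C2-C3 and C5-C8 drop to single bonds, C3-C5 rises to a double bond and C7-O1 drops to a single bond. On every path the reacting atoms form a ring of six atoms at the transition state.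

What should one expect from these groups? The forecaster reasoned that the methoxy group would push electron density to the far end of the diene. It reasoned that C8 would then be the most nucleophilic diene carbon and should attack the electrophilic C7. The forecaster expected O1 to bond to C2 and the methoxy group to stabilise the positive charge there. The ortho paths should have no such help and should have higher barriers than the meta paths. The forecaster reasoned that the methylene on C7 would offer the diene no conjugated group. The forecaster thought that the endo geometry would push that substituent against the ring methylene and the diene carbons, but was mistaken about the ring methylene, which the substituent faces only in the exo geometry. The forecaster judged that exo should have the lower barrier in both series, and that this effect would be small beside the regiochemical one. The forecaster expected that the barriers would rise from exo meta through endo meta and exo ortho to endo ortho.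

What follows is electronic energy at ωB97M-V/def2-TZVP on geometries from B3LYP-D3(BJ)/def2-SVP in the gas phase, with each barrier counted from the separated molecules, wherever nothing else is named. The blind forecast that the barriers would rise in the order the exo meta path, the endo meta path, the exo ortho path and the endo ortho path does not hold: in rising order of the barrier in electronic energy above the separated molecules at ωB97M-V/def2-TZVP//B3LYP-D3(BJ)/def2-SVP in the gas phase: the endo meta path, 10.0 kcal/mol; the exo meta path, 13.0 kcal/mol; the endo ortho path, 19.6 kcal/mol; the exo ortho path, 21.3 kcal/mol.

What do the four transition states look like? Bond orders are Wiberg bond orders in the IAO basis and charges are IAO charges, at B3LYP-D3(BJ)/def2-SVP. The exo meta saddle point shows lengths of 1.94 Å for C8-C7 and 2.27 Å for C2-O1 at the transition state of the exo meta path, and at the transition state of the exo meta path, C2-O1 is less advanced than C8-C7. The transition state of the exo meta path is early.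

The endo meta saddle point has lengths of 1.90 Å for C8-C7 and 2.23 Å for C2-O1 at the transition state of the endo meta path, and at the transition state of the endo meta path, C2-O1 is less advanced than C8-C7. The transition state of the endo meta path is central.

On the ortho side the two new bonds are C2-C7 and C8-O1. The exo ortho saddle point has lengths of 1.99 Å for C2-C7 and 2.00 Å for C8-O1 at the transition state of the exo ortho path, and the transition state of the exo ortho path is central. The endo ortho saddle point has lengths of 1.97 Å for C2-C7 and 2.05 Å for C8-O1 at the transition state of the endo ortho path, and the transition state of the endo ortho path is central.

How do the two meta paths stand to each other? The barrier in electronic energy above the separated molecules at ωB97M-V/def2-TZVP//B3LYP-D3(BJ)/def2-SVP in the gas phase of the exo meta path lies 3.0 kcal/mol above that of the endo meta path. In the calculation, the endo meta path is favoured over the exo meta path, of the paths computed.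

And the ortho paths, set against the endo meta path? The barrier in electronic energy above the separated molecules at ωB97M-V/def2-TZVP//B3LYP-D3(BJ)/def2-SVP in the gas phase of the endo meta path lies 9.6 kcal/mol below that of the endo ortho path. For the exo ortho path, the barrier in electronic energy above the separated molecules at ωB97M-V/def2-TZVP//B3LYP-D3(BJ)/def2-SVP in the gas phase of the endo meta path lies 11.3 kcal/mol below that of the exo ortho path.

What charge does the carbonyl pair carry at each saddle point? On the carbon, in rising order of the charge on C7 at the transition state: the endo ortho path, 0.13 e, and the exo ortho path, 0.13 e, about the same; the endo meta path, 0.17 e, and the exo meta path, 0.17 e, about the same. Does the charge on C7 go along with the barrier here?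

Among the four paths, in every pair that differs in both, the lower barrier in electronic energy above the separated molecules at ωB97M-V/def2-TZVP//B3LYP-D3(BJ)/def2-SVP in the gas phase goes with the more positive charge on C7 at the transition state; in two further pairs the barrier differs though that charge does not.

At the other end of the carbonyl bond, in rising order of the charge on O1 at the transition state: the exo meta path, -0.55 e, and the endo meta path, -0.54 e, about the same; the endo ortho path, -0.47 e, and the exo ortho path, -0.46 e, about the same. Does the charge on O1 go along with the barrier here?

Among the four paths, in every pair that differs in both, the lower barrier in electronic energy above the separated molecules at ωB97M-V/def2-TZVP//B3LYP-D3(BJ)/def2-SVP in the gas phase goes with the more negative charge on O1 at the transition state; in two further pairs the barrier differs though that charge does not.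

Now the two sides of each reaction: in rising order of the reaction energy in electronic energy between the separate, relaxed molecules of the two sides at ωB97M-V/def2-TZVP//B3LYP-D3(BJ)/def2-SVP in the gas phase: the endo meta path, -17.0 kcal/mol, and the exo meta path, -16.4 kcal/mol, about the same; the endo ortho path, -11.4 kcal/mol; the exo ortho path, -9.6 kcal/mol. Does the reaction energy go along with the barrier here?

Among the four paths, in every pair that differs in both, the lower barrier in electronic energy above the separated molecules at ωB97M-V/def2-TZVP//B3LYP-D3(BJ)/def2-SVP in the gas phase goes with the lower reaction energy between the separate, relaxed molecules of the two sides; in one further pair the barrier differs though the reaction energy does not.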